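The bonds to be made and broken, named by atom label, are set out in the reaction `C[C:5](O)=[O:2].O=[C:9](O)[OH:6]>>C[C:5](O)([O:2][C:9](=O)O)[OH:6]`. A class here gathers steps in which the same bonds change; in this step two carbon-oxygen bonds form, a carbon-oxygen bond breaks and a carbon-oxygen double bond becomes a single bond; its fellow members are steps that start from two molecules, from a public data set, recomputed here. Of a structure only the changing bonds, and which of them have an atom in common, decide on membership; 10 non-hydrogen atoms is the largest member's size. In acetic acid, C5 is the carboxyl carbon: it bears a methyl group and an unlabelled hydroxyl group, and O2 is its carbonyl oxygen. In carbonic acid, C9 is the central carbon: it bears an unlabelled carbonyl oxygen, an unlabelled hydroxyl group and the hydroxyl oxygen O6, which carries one hydrogen. Each molecule brings one carbon and one oxygen to the reacting atoms: C5 and O2 from acetic acid, C9 and O6 from carbonic acid. As drawn, O2 is bonded to C5 alone among these atoms, and O6 to C9 alone. The hydroxyl oxygen O6 passes from C9 to C5: C9-O6 breaks and C5-O6 forms. The carbonyl oxygen O2 attaches to C9 through the new bond C9-O2, and C5-O2 drops to a single bond. At the saddle point, C5, O2, C9 and O6 form a ring of four atoms. In the product, a single molecule, O2 bridges C5 and C9: C5 now carries the methyl group and two hydroxyl groups beside O2, and C9 carries O2, its carbonyl oxygen and one hydroxyl group. Counted from the separated molecules: electronic energies, gas phase, geometries from B3LYP-D3(BJ)/def2-SVP throughout. 54.3 kcal/mol at B3LYP/def2-SVP, 50.2 kcal/mol at B3LYP-D3(BJ)/def2-SVP: this step's barrier moves by -4.1 kcal/mol between the two. For that change the class's median is -4.5 kcal/mol over 102 steps computed alike; eight of ten lie between -6.0 kcal/mol and -3.7 kcal/mol; this step lies inside that span. Take the barrier at B3LYP/def2-SVP of a next step computed alike and add the median of its class; the barrier at B3LYP-D3(BJ)/def2-SVP should lie within 1.5 kcal/mol of that: of the steps counted, eight of ten or more bear that out. Left as it stands, this step's 54.3 kcal/mol at B3LYP/def2-SVP lies 4.1 kcal/mol from its barrier at B3LYP-D3(BJ)/def2-SVP; with the median added the sum reads 49.8 kcal/mol and misses by 0.4 kcal/mol: within the allowance. The 102 steps counted include this step.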